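`O=[C:1]1[CH2:3][C:2](Cl)=[CH:6][C@H:7](c2ccccc2)[O:5]1`

A: Two bonds have to break, C3-C1 and C7-O5, in `O=[C:1]1[CH2:3][C:2](Cl)=[CH:6][C@H:7](c2ccccc2)[O:5]1>>O=[C:1]=[O:5].Cl[C:2](=[CH2:3])/[CH:6]=[CH:7]/c1ccccc1`.

B: Both of them lie in the six-membered ring of the reactant. What becomes of the other bonds?

A: C3-C2 rises to a double bond, C6-C7 rises to a double bond, and O5-C1 rises to a double bond. C2-C6 drops to a single bond. The chlorine stays on C2 and the phenyl group stays on C7.

The step drawn here, read from left to right, is a retro-hetero-Diels-Alder loss of carbon dioxide from a 3,6-dihydro-2-pyranone to a diene.

B: Where do the geometries come from?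

A: The saddle point and the minima on both sides were optimised at B3LYP-D3(BJ)/def2-SVP. Every other level is a single point on those geometries.

B: So two questions are open. How high is the barrier at each level, and how far does the number differ from one level to the next?

A: We need a convention for that: barriers are counted from the reactant at its lowest located minimum; unless something else is named they are given in electronic energy, in the gas phase, at B3LYP-D3(BJ)/def2-SVP. On the geometry's own level, the calculation gives a barrier in electronic energy above the reactant at its lowest located minimum at B3LYP-D3(BJ)/def2-SVP in the gas phase that comes to 29.7 kcal/mol.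

B: What if we keep the functional and take the other basis set?

A: That single point yields a barrier in electronic energy above the reactant at its lowest located minimum at B3LYP-D3(BJ)/6-31G(d)//B3LYP-D3(BJ)/def2-SVP in the gas phase that comes to 29.1 kcal/mol.

B: And with another functional on that same basis set?

A: Here the calculation arrives at a barrier in electronic energy above the reactant at its lowest located minimum at M06-2X/6-31G(d)//B3LYP-D3(BJ)/def2-SVP in the gas phase that comes to 40.5 kcal/mol.

B: Which leaves the level that has both another functional and another basis set.

A: That single point brings a barrier in electronic energy above the reactant at its lowest located minimum at ωB97M-V/def2-TZVP//B3LYP-D3(BJ)/def2-SVP in the gas phase that comes to 37.0 kcal/mol.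

B: What does the step as a whole come to, level by level, in the same order?

A: We begin with a reaction energy in electronic energy between the separate, relaxed molecules of the two sides at B3LYP-D3(BJ)/def2-SVP in the gas phase that comes to -3.4 kcal/mol. Next stands a reaction energy in electronic energy between the separate, relaxed molecules of the two sides at B3LYP-D3(BJ)/6-31G(d)//B3LYP-D3(BJ)/def2-SVP in the gas phase that comes to -1.6 kcal/mol. The third single-point entry is a reaction energy in electronic energy between the separate, relaxed molecules of the two sides at M06-2X/6-31G(d)//B3LYP-D3(BJ)/def2-SVP in the gas phase that comes to 3.3 kcal/mol. The series closes with a reaction energy in electronic energy between the separate, relaxed molecules of the two sides at ωB97M-V/def2-TZVP//B3LYP-D3(BJ)/def2-SVP in the gas phase that comes to -1.4 kcal/mol.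

B: Now set the barriers against the geometry's own level. What is the shift for each of the three, taken in that order?

A: For the other basis set, in electronic energy in the gas phase, the change from B3LYP-D3(BJ)/def2-SVP to B3LYP-D3(BJ)/6-31G(d)//B3LYP-D3(BJ)/def2-SVP moves the barrier, counted from the reactant at its lowest located minimum, by 0.6 kcal/mol, which counts as about the same. For the second single point, in electronic energy in the gas phase, the change from B3LYP-D3(BJ)/def2-SVP to M06-2X/6-31G(d)//B3LYP-D3(BJ)/def2-SVP raises the barrier, counted from the reactant at its lowest located minimum, by 10.8 kcal/mol. For the third, in electronic energy in the gas phase, the change from B3LYP-D3(BJ)/def2-SVP to ωB97M-V/def2-TZVP//B3LYP-D3(BJ)/def2-SVP raises the barrier, counted from the reactant at its lowest located minimum, by 7.3 kcal/mol.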